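From the drawing, `CC[N+:8](=[CH2:2])[O-:5].C[C:6]#[C:4]C=O>>CC[N:8]1[CH2:2][C:4](C=O)=[C:6](C)[O:5]1`, the groups come first. N8 carries an ethyl group and a formal plus charge. It is double-bonded to C2, a methylene end, and single-bonded to O5, which carries the formal minus charge. This molecule, `[CH2:2]=[N+:8]([O-:5])CC`, is a nitrone, with C2, N8 and O5 as a chain of three atoms. Its partner, `C[C:6]#[C:4]C=O`, is an alkyne with one group on each carbon of the triple bond: C6 has a methyl group, and C4 has a formyl group, whose aldehyde carbon sits directly on C4. Note to self: the two ends of the chain go to the two alkyne carbons. C2 attacks C4 and O5 attacks C6, so C2-C4 forms and O5-C6 forms in the same step. Meanwhile C2-N8 drops to a single bond, and C4-C6 drops from a triple to a double bond. New in the product, `CC[N:8]1[CH2:2][C:4](C=O)=[C:6](C)[O:5]1`, is a neutral ring of five atoms, closed through N8: C4 now bears C2 and the formyl group, and C6 bears O5 and the methyl group. The numbers of 57 reactions of our own computing, each, as drawn, a 1,3-dipolar cycloaddition of a nitrone to an alkyne, stand together on a card (a summary in numbers, counted over reactions of one class) of this reaction's class; these reactions all pair a nitrone with a disubstituted alkyne. Measured from the separated molecules, every barrier here is an electronic energy at ωB97M-V/def2-TZVP//B3LYP-D3(BJ)/def2-SVP in the gas phase. From 6.5 kcal/mol to 14.5 kcal/mol run the middle eight tenths of the card's barriers; the median of all is 12.0 kcal/mol. With each member left out in turn, the median of the others misses its barrier by 2.3 kcal/mol on the mean and comes within two kcal/mol for 61% of them. Without this reaction in the count the card's median, its estimate, is 12.0 kcal/mol. The barrier that the calculation finds for this reaction is 7.5 kcal/mol. The range of eight in ten of the card's barriers has this one inside it. The estimate is 4.5 kcal/mol too high; this miss is larger than the card's mean error, 2.3 kcal/mol. At the saddle point, eight of ten of the card's reactions show C2-C4 at 2.07 Å to 2.28 Å; estimate 2.20 Å, calculation 2.28 Å; eight of ten of the card's reactions show O5-C6 at 2.02 Å to 2.32 Å; estimate 2.12 Å, calculation 1.93 Å.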